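Notes to self on this pair. The diene `[CH2:4]=[CH:6][CH:9]=[CH2:2]` is bare: four carbons in a row, with C4 and C2 as the two methylene ends, C6 and C9 as the inner carbons, and no group on any of them. The other molecule, `[CH2:7]=[CH:8]C(=O)N(C)C`, is where the substitution sits. Its double bond runs from C7, a methylene end, to C8, and C8 carries the dimethylamide group, joined through the carbonyl carbon, with two methyl groups on the nitrogen. So one of the four carbons that end up in new bonds bears a group, and the other three carry none.

Labelled, the whole step is `[CH2:4]=[CH:6][CH:9]=[CH2:2].CN(C)C(=O)[CH:8]=[CH2:7]>>CN(C)C(=O)[C@@H:8]1[CH2:2][CH:9]=[CH:6][CH2:4][CH2:7]1`. C4-C7 forms, C2-C8 forms, and a six-membered ring closes. Around that ring, C6-C9 rises to a double bond, C4-C6 drops to a single bond, C9-C2 drops to a single bond and C7-C8 drops to a single bond. The dimethylamide group itself appears in none of these changes. In the product, C8 is bonded to C2 and C7, and the one double bond of the ring is C6-C9.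

Both paths make and change the same bonds. What divides them is a name, exo or endo. The exo path ends at `CN(C)C(=O)[C@@H:8]1[CH2:2][CH:9]=[CH:6][CH2:4][CH2:7]1` and the endo path at `CN(C)C(=O)[C@H:8]1[CH2:2][CH:9]=[CH:6][CH2:4][CH2:7]1`, two structures that are mirror images; the hand drawn is arbitrary, since each path gives both enantiomers.

From the structures alone, one would expect the two arrangements to differ only in where the amide would sit relative to the diene. The forecaster reasoned that the carbonyl would lie over C6 and C9 in the endo arrangement and that overlap with those inner carbons would bring a slight gain. The forecaster argued that an amide would offer a weak version of that gain, since the nitrogen lone pair would push density back into the carbonyl. The forecaster thought that the two methyl groups on nitrogen would come close to the hydrogens on C6 and C9 in that arrangement, at some cost. The forecaster judged that these effects would all but cancel and that the two barriers would come out about the same.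

Barriers are counted from the separated molecules; unless something else is named they are given in electronic energy, in the gas phase, at ωB97M-V/def2-TZVP//B3LYP-D3(BJ)/def2-SVP. On the barriers, the blind forecast that the two barriers would come out about the same holds: the barrier in electronic energy above the separated molecules at ωB97M-V/def2-TZVP//B3LYP-D3(BJ)/def2-SVP in the gas phase on the endo path, 17.0 kcal/mol, and that on the exo path, 16.4 kcal/mol, are about the same.

Side by side, the barrier in electronic energy above the separated molecules at ωB97M-V/def2-TZVP//B3LYP-D3(BJ)/def2-SVP in the gas phase of the exo path and that of the endo path lie 0.6 kcal/mol apart, which counts as about the same. The exo path and the endo path lie too close to name a winner.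

Now the transition states themselves. Both have the amide carbonyl group s-cis to the C7-C8 double bond, and each has a ring of six reacting atoms; one is exo and one endo. For how far each bond has come, the bond orders are of Wiberg's kind, in the IAO basis, at B3LYP-D3(BJ)/def2-SVP. The transition state is early in both paths. Measured against each other, the two paths are about the same in the mean share of their change in bond order that the two forming bonds have made, the share of its change in bond order that C4-C7 has made, the share of its change in bond order that C2-C8 has made and the synchronicity, all at the transition state.

Back to the drawn structures for a moment: C7 is the methylene end of the amide-bearing molecule, and C8 is the carbon with the dimethylamide group. Looking at the exo structure, at the exo transition state, C4-C7 is further along than C2-C8.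

For the step as a whole, the reaction energy in electronic energy between the separate, relaxed molecules of the two sides at ωB97M-V/def2-TZVP//B3LYP-D3(BJ)/def2-SVP in the gas phase on the endo path, -47.3 kcal/mol, and that on the exo path, -47.3 kcal/mol, are about the same.

For the same two transition states, the barrier in electronic energy above the separated molecules at B3LYP-D3(BJ)/def2-SVP in the gas phase on the endo path, 10.3 kcal/mol, and that on the exo path, 9.9 kcal/mol, are about the same.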